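Notes to self on this step: `F/[CH:9]=[CH:6]/[CH:1]=[CH2:2].Fc1c(F)c(F)c(C[CH:7]=[O:3])c(F)c1F>>Fc1c(F)c(F)c(C[C@H:7]2[CH2:2][CH:1]=[CH:6][C@@H:9](F)[O:3]2)c(F)c1F`. C9 carries the fluorine and is bonded to C6. C2 is the bare methylene end of the same chain. C7 is the aldehyde carbon, O3 is its oxygen, and C7 also bears a methylene that links it to the pentafluorophenyl ring.

As drawn, from left to right, this step is a hetero-Diels-Alder reaction of a diene with a heterodienophile.

Two bonds form, C2-C7 and C9-O3, and they close a ring of six atoms in the product. C7-O3 drops to a single bond, as do C2-C1 and C6-C9, while C1-C6 rises to a double bond.

How high should this be? The forecaster reasoned that an aldehyde would be a sluggish partner without a Lewis acid. It thought the pentafluorophenyl group would activate the carbonyl only mildly through the one methylene. The forecaster expected the fluorine on C9 to raise the barrier somewhat through repulsion between its lone pairs and the incoming oxygen.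

For the overall energy, the forecaster reasoned that this trade of pi bonds for sigma bonds would release less than an all-carbon cycloaddition. It reasoned that fluorine and oxygen sharing C9 would stabilize the product. The forecaster expected a downhill step.

Convention first: unless the sentence names something else, read every energy as electronic energy at ωB97M-V/def2-TZVP on geometries from B3LYP-D3(BJ)/def2-SVP in the gas phase and every barrier as measured from the separated molecules. The saddle point stands at a barrier of 20.5 kcal/mol at ωB97M-V/def2-TZVP//B3LYP-D3(BJ)/def2-SVP in the gas phase, in electronic energy, above the separated molecules. The blind forecast of 29.0 kcal/mol for the barrier in electronic energy above the separated molecules at ωB97M-V/def2-TZVP//B3LYP-D3(BJ)/def2-SVP in the gas phase proved 8.5 kcal/mol too high.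

Now the kinds of energy, one at a time. Zero-point energy brings a barrier of 23.1 kcal/mol at ωB97M-V/def2-TZVP//B3LYP-D3(BJ)/def2-SVP in the gas phase, in electronic energy with zero-point energy, above the separated molecules. Enthalpy brings a barrier of 21.9 kcal/mol at ωB97M-V/def2-TZVP//B3LYP-D3(BJ)/def2-SVP in the gas phase, in enthalpy, above the separated molecules. The free energy of activation is the free-energy difference between the saddle point and the starting state, the quantity that enters a rate. The harmonic treatment yields a barrier of 37.4 kcal/mol at ωB97M-V/def2-TZVP//B3LYP-D3(BJ)/def2-SVP in the gas phase, in free energy (harmonic, 1 atm), above the separated molecules. Reworking the low modes yields a barrier of 38.1 kcal/mol at ωB97M-V/def2-TZVP//B3LYP-D3(BJ)/def2-SVP in the gas phase, in free energy (low modes after Grimme, 1 atm), above the separated molecules. The standard state is the last switch, and the harmonic figure becomes a barrier of 35.5 kcal/mol at ωB97M-V/def2-TZVP//B3LYP-D3(BJ)/def2-SVP in the gas phase, in free energy (harmonic, 1 M), above the separated molecules. With the low modes reworked as well, the figure becomes a barrier of 36.2 kcal/mol at ωB97M-V/def2-TZVP//B3LYP-D3(BJ)/def2-SVP in the gas phase, in free energy (low modes after Grimme, 1 M), above the separated molecules.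

Next, the starting point of the count. How far apart do the two zeros lie? Counted from the complex of the two partners the barrier in electronic energy at B3LYP-D3(BJ)/def2-SVP in the gas phase is 7.7 kcal/mol higher than counted from the separated molecules. The depth of the complex is no sharp number here: in a double-zeta basis close partners borrow each other's basis functions, and that lowers both the complex and the transition state by a few kcal/mol against the separated molecules.

Now the climb from the complex itself. The electronic picture shows a barrier of 25.3 kcal/mol at ωB97M-V/def2-TZVP//B3LYP-D3(BJ)/def2-SVP in the gas phase, in electronic energy, above the complex of the two partners. The free-energy version with reworked low modes shows a barrier of 29.4 kcal/mol at ωB97M-V/def2-TZVP//B3LYP-D3(BJ)/def2-SVP in the gas phase, in free energy (low modes after Grimme, 1 M), above the complex of the two partners.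

Where does the step lead? The two sides show a reaction energy of -36.5 kcal/mol at ωB97M-V/def2-TZVP//B3LYP-D3(BJ)/def2-SVP in the gas phase, in electronic energy, between the separate, relaxed molecules of the two sides. The blind forecast of -21.0 kcal/mol for the reaction energy in electronic energy between the separate, relaxed molecules of the two sides at ωB97M-V/def2-TZVP//B3LYP-D3(BJ)/def2-SVP in the gas phase proved 15.5 kcal/mol too high. The path has a reaction energy of -29.1 kcal/mol at ωB97M-V/def2-TZVP//B3LYP-D3(BJ)/def2-SVP in the gas phase, in electronic energy, between the minima at the two ends of the path. The geometry method alone gives a reaction energy of -26.7 kcal/mol at B3LYP-D3(BJ)/def2-SVP in the gas phase, in electronic energy, between the minima at the two ends of the path.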